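Two six-membered rings stand side by side, `CO[C:6]1=[C:5](Cl)[CH2:1][O:7][C:3](=O)[CH2:8]1` for the methoxy member and `C[Si](C)(C)O[C:6]1=[C:5](Cl)[CH2:1][O:7][C:3](=O)[CH2:8]1` for the trimethylsiloxy member. Each ring has a double bond between C6 and C5, chlorine on C5, and the ring oxygen O7 between the methylene carbon C1 and the carbonyl carbon C3. A second methylene carbon, C8, joins C3 to C6. The one difference is the group on C6, and in both members that group is attached through oxygen.

What happens in the step? For the methoxy member it is written `CO[C:6]1=[C:5](Cl)[CH2:1][O:7][C:3](=O)[CH2:8]1>>CO[C:6]([C:5](Cl)=[CH2:1])=[CH2:8].O=[C:3]=[O:7]`. In both members the ring opens and carbon dioxide leaves. C8-C3 breaks, C1-O7 breaks, C8-C6 rises to a double bond, C5-C1 rises to a double bond, O7-C3 rises to a double bond and C6-C5 drops to a single bond.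

Where does the group sit relative to these changes? C6 keeps its three neighbours, and its bonds to C8 and C5 change order. C8, the carbon that loses its bond to C3, is bonded directly to C6. C1, the other carbon that loses a bond, is reached from C6 through C5.

Does exchanging methoxy for trimethylsiloxy on C6 alter the barrier, and by how much? Energies are given in electronic energy at ωB97M-V/def2-TZVP//B3LYP-D3(BJ)/def2-SVP in the gas phase, unless something else is named, and a barrier is counted from the reactant at its lowest located minimum. In the calculation, going from the methoxy member to the trimethylsiloxy member raises the barrier in electronic energy above the reactant at its lowest located minimum at ωB97M-V/def2-TZVP//B3LYP-D3(BJ)/def2-SVP in the gas phase by 1.3 kcal/mol, from 35.8 kcal/mol to 37.1 kcal/mol.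

Next come the transition states, one breaking bond at a time. Charges are IAO charges and bond orders are Wiberg bond orders in the IAO basis, at B3LYP-D3(BJ)/def2-SVP. C8-C3 is the breaking bond on the neighbour of C6. What does the exchange do there, and to the charges on the reacting atoms? The two members are about the same in the C8-C3 distance, the charge on C8, the charge on C1, the charge on O7 and the charge on C3, all at the transition state.

Then C1-O7, the breaking bond beyond C5. What length does it reach in each member? The optimised structures show C8-C3 at 1.68 Å and C1-O7 at 2.19 Å at the transition state of the methoxy member, and C8-C3 at 1.67 Å and C1-O7 at 2.22 Å at the transition state of the trimethylsiloxy member.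

Which of the two breaking bonds has travelled further in each member? At the transition state of the methoxy member, C1-O7 is further along than C8-C3, and at the transition state of the trimethylsiloxy member, C1-O7 is further along than C8-C3.

Where along the path does each transition state lie? The transition state is central in both members.

The step ends with the ring gone: `O=C=O` leaves behind the open chain `C=C(Cl)C(=C)OC` in the methoxy member and `C=C(Cl)C(=C)O[Si](C)(C)C` in the trimethylsiloxy member. What energy separates the two sides? As computed, the reaction energy in electronic energy between the separate, relaxed molecules of the two sides at ωB97M-V/def2-TZVP//B3LYP-D3(BJ)/def2-SVP in the gas phase for the trimethylsiloxy member, 1.1 kcal/mol, is higher than that for the methoxy member, -3.0 kcal/mol.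

And the barrier at the geometry's own level? The barrier in electronic energy above the reactant at its lowest located minimum at B3LYP-D3(BJ)/def2-SVP in the gas phase for the methoxy member, 32.5 kcal/mol, and that for the trimethylsiloxy member, 32.5 kcal/mol, are about the same.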